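`CCOC(=O)[C:8]1=[C:10](c2ccccc2)[O:3][C:7](=[O:4])[C:6]1=[O:1]>>CCOC(=O)[C:8]([C:10](c1ccccc1)=[O:3])=[C:6]=[O:1].[C-:7]#[O+:4]`

`c1ccc([C:10]2=[C:8](C3OCCO3)[C:6](=[O:1])[C:7](=[O:4])[O:3]2)cc1>>[O+:4]#[C-:7].c1ccc([C:10](=[O:3])[C:8](C2OCCO2)=[C:6]=[O:1])cc1`

Read from left to right, both reactions drawn here are of one class: each is a loss of carbon monoxide from a furan-2,3-dione to an alpha-oxoketene.

One group differs between the two structures, the group on C8: an ethyl ester in the ethoxycarbonyl member, and a saturated acetal ring in the 1,3-dioxolan-2-yl member. That acetal ring has three carbons and two oxygens, and it is attached through the carbon between the two oxygens. Everything else is shared. Each reactant holds a five-membered ring of four carbons and one oxygen, plus a phenyl group on that ring. Going round the ring: C6 carries O1 as a ketone, C7 carries O4 as the lactone carbonyl, then come O3 and C10, which bears the phenyl group, and C8 closes the ring, double-bonded to C10 and single-bonded to C6.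

In both reactions two bonds break, O3-C7 and C7-C6, and no bond forms between atoms that were apart. C7 leaves with O4 as carbon monoxide, and the ring is open. Along the chain that stays, O3-C10 rises to a double bond, C8-C10 drops to a single bond and C6-C8 rises to a double bond; in the carbon monoxide that leaves, C7-O4 rises to a triple bond.

The changed group stays on C8. C8 is on neither breaking bond, and it is directly bonded to C6, one end of C7-C6. Each member gives carbon monoxide and an open-chain alpha-oxoketene, in which C8 carries the varied group, a benzoyl unit built from C10, O3 and the phenyl group, and the ketene unit of C6 and O1.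

Both levels use one set of geometries, optimised at B3LYP-D3(BJ)/def2-SVP; at 1.0 kcal/mol or less a gap counts as too close to call; for either member a barrier is the height above the reactant at its lowest located minimum; the numbers compared are electronic energies in the gas phase. The barriers at B3LYP-D3(BJ)/def2-SVP are 31.2 kcal/mol for the ethoxycarbonyl member and 32.4 kcal/mol for the 1,3-dioxolan-2-yl member, a gap of 1.2 kcal/mol with the ethoxycarbonyl member as the lower. The ethoxycarbonyl member's barrier stands at 28.3 kcal/mol and the 1,3-dioxolan-2-yl member's at 31.1 kcal/mol at ωB97M-V/def2-TZVP: the two lie 2.8 kcal/mol apart, and the ethoxycarbonyl member has the lower barrier. Going from B3LYP-D3(BJ)/def2-SVP to ωB97M-V/def2-TZVP, the barrier of the ethoxycarbonyl member moves by -2.9 kcal/mol, that of the 1,3-dioxolan-2-yl member by -1.3 kcal/mol; the gap between the two, counted as the 1,3-dioxolan-2-yl member's barrier less the ethoxycarbonyl member's, changes from +1.2 kcal/mol to +2.8 kcal/mol, by 1.6 kcal/mol. Over 345 counted pairs, made of 238 reactions of this class, by size, the median move is 0.7 kcal/mol for a barrier and 0.5 kcal/mol for a gap, and eight gaps of ten move by 1.9 kcal/mol or less; the order that is called at B3LYP-D3(BJ)/def2-SVP, in 196 pairs, stands at ωB97M-V/def2-TZVP in 171, is turned round in 2 and is too close to call in 23; this pair is among those counted. Where a further pair of the class comes in, the gap at B3LYP-D3(BJ)/def2-SVP carries over to ωB97M-V/def2-TZVP as it is, within 1.9 kcal/mol in eight cases of ten; against a gap's 0.5 kcal/mol, a barrier's own median move is 0.7 kcal/mol: more, but not twice as much; how true either level is lies outside these numbers. This pair's own move of the gap, 1.6 kcal/mol, lies within the 1.9 kcal/mol that covers eight cases of ten; and the order stands: the lower barrier is the ethoxycarbonyl member's at B3LYP-D3(BJ)/def2-SVP and at ωB97M-V/def2-TZVP.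

How often such an estimate holds was counted on some computed cases of the class; for further cases it may hold less often.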